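A: The structures are these: `c1(-c2ccc(cc2)[CH:3]=[O:11])ccc(O)c(=O)c(O)c1O.[OH:7][C:1](=O)[C@H]1[N:4](/[CH:5]=[CH:9]\C)CCC1>>[O-:7][C:1](=O)[C@@H]1CCC/[N+:4]1=[CH:5]/[C@H:9]([C@H:3]([OH:11])c1ccc(-c2c(O)c(O)c(c(cc2)O)=O)cc1)C`. The forecaster thought of the carboxylic acid on the proline ring as an internal proton donor to the aldehyde oxygen.

B: What can be read off the two sides as drawn?

A: In the reactants H7 is bonded to O7 of the acid, and C5 and C9 share the enamine double bond next to N4. In the product C3 is bonded to C9, O11 carries the former H7, N4 bears a formal positive charge, and the carboxylate group bears a formal negative charge. Two bonds form, C3-C9 and O11-H7, and H7-O7 breaks. C5-C9 drops to a single bond, N4-C5 turns into a double bond, and O11-C3 becomes single.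

B: What about the height of the barrier, judged from the structures alone?

A: The forecaster reasoned that the product would pair an iminium centre with a carboxylate. It thought that nothing around the molecule would ease such a separation of charge. It also expected close ion pairing and the internal proton transfer to keep the separation local, which would limit the cost.

B: And the proton?

A: The forecaster reasoned that O11 would grow into an alkoxide as C3 pyramidalized. It argued that an alkoxide would be much more basic than a carboxylate, so the proton should stand well over towards O11. It reasoned too that a carboxylate with nothing to stabilize it would hold the proton back toward O7. It pictured H7 almost shared between the two oxygens.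

B: Now the calculation. What is the step?

A: In kind, the step is an addition of a proline enamine to an aldehyde. The source of both energies and geometries is OrbMol v2, which is a neural network potential. The scale is gas-phase electronic energy, from the complex of the two partners, if nothing else is said.

B: How high is it?

A: This step has a barrier of 15.7 kcal/mol. The blind forecast of 13.0 kcal/mol for the barrier came out 2.7 kcal/mol too low. The path was traced from a single starting conformer.

B: And the energy balance?

A: Here the calculation gives a reaction energy of 2.5 kcal/mol from the first minimum to the last.

B: What does the saddle point show for the new carbon-carbon bond?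

A: The optimised structure has C3-C9 of length 1.91 Å in the transition state, and the product has C3-C9 at 1.57 Å at the product end. Bond orders are of Wiberg's kind, computed with GFN2-xTB. The saddle point carries a C3-C9 bond order of 0.47 at the saddle point.

B: And the enamine unit, the aldehyde group and the acid group?

A: The enamine unit has a C5-C9 bond order of 1.32 and an N4-C5 bond order of 1.43. The aldehyde group shows an O11-C3 bond order of 1.40, and the acid group shows an O7-C1 bond order of 1.26.

B: Now the bond that H7 makes to O11.

A: The product has an O11-H7 distance of 0.99 Å at the product end of the path. The saddle point has an O11-H7 bond order of 0.19 in the transition structure and O11-H7 measuring 1.43 Å at the saddle. The guess of 1.27 Å for O11-H7 lay 0.16 Å too short.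

B: And the bond that H7 gives up?

A: The reactant has H7-O7 of length 0.98 Å at the reactant end. The saddle point has an H7-O7 bond order of 0.65 at the saddle and H7-O7 measuring 1.05 Å in the transition state. The forecast of 1.18 Å for H7-O7 ended up 0.13 Å too long. The potential imitates ωB97M-V in def2-TZVPD. One shift fitted to DFT on like steps lowered the energy of the saddle point by three tenths of a kcal/mol.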